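`c1ccc(Cc2cccc[n:3]2)cc1.[CH2:8]1[O:1][O:6]1`

Take the atoms that react, and ask what sits on them. N3 is a ring nitrogen, uncharged as drawn and with no hydrogen on it. One of its ring neighbours carries a benzyl group, a methylene carbon bonded to a phenyl ring, and the other ring neighbour carries only hydrogen. C8 is a methylene carbon with two hydrogens, bonded to both O1 and O6, and those two oxygens are bonded to each other. Here is the whole step as drawn: `c1ccc(Cc2cccc[n:3]2)cc1.[CH2:8]1[O:1][O:6]1>>c1ccc(Cc2cccc[n+:3]2[O-:1])cc1.[CH2:8]=[O:6]`. As drawn, from left to right, this step is an oxidation of a pyridine at nitrogen to its N-oxide by a dioxirane.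

What are the molecules on the left? One holds two six-membered rings, a pyridine ring and a phenyl ring, joined through a single methylene carbon. The other is the parent dioxirane, a three-membered ring of one carbon and two oxygens, with only hydrogen as a substituent.

And on the right? One product is the pyridine with an oxygen on its ring nitrogen. As drawn, N3 bears a formal plus charge and O1 a formal minus charge, and O1 has N3 as its only partner. O1 and the benzyl group stand on neighbouring ring atoms. The other product is formaldehyde, made up of C8, O6 and the two hydrogens.

Which bond is new? N3-O1 forms. Which are gone? O1-O6 breaks and O1-C8 breaks, and O1 passes to N3. What becomes of the remaining pair of atoms? O6-C8 rises to a double bond.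

Both levels are run on one set of geometries, from B3LYP-D3(BJ)/def2-SVP; the energies are electronic, in the gas phase; by reaction energy is meant the difference between the separate, relaxed molecules of the two sides. For this step the calculation gives a reaction energy of -36.7 kcal/mol at B3LYP-D3(BJ)/def2-SVP and of -28.9 kcal/mol at ωB97M-V/def2-TZVP: the reaction energy shifts by +7.8 kcal/mol. For this class (36 counted steps), the median shift is +6.8 kcal/mol, with eight of ten between +6.2 kcal/mol and +7.7 kcal/mol; not among those counted, this step lies over that span. For a further step in this class, the reaction energy at ωB97M-V/def2-TZVP is estimated as the one at B3LYP-D3(BJ)/def2-SVP plus 6.8 kcal/mol, with a margin of 0.9 kcal/mol (how far that span reaches from its median); that margin is on the change of level alone. On this step: -36.7 kcal/mol plus 6.8 kcal/mol gives -29.9 kcal/mol; the value computed at ωB97M-V/def2-TZVP is -28.9 kcal/mol, 1.0 kcal/mol away, outside the margin; taken over unchanged, the value at B3LYP-D3(BJ)/def2-SVP would lie 7.8 kcal/mol from the one at ωB97M-V/def2-TZVP.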